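Which bonds have to be made and broken, named by their atom labels, in `N#[C:4]/[C:6](O)=[CH:7]\[OH:2]>>O[C:6]#[CH:7].N#[C:4][OH:2]`?

The steps of one class all share one pattern of changing bonds between the same elements; in this step a carbon-oxygen bond forms, a carbon-carbon bond breaks, a carbon-oxygen bond breaks and a carbon-carbon double bond becomes a triple bond; the members are steps that start from one molecule, taken from a public data set and computed anew. For the class it counts which bonds change and which of them share an atom, nothing else in the molecule; no member has more than 10 non-hydrogen atoms.

What is the starting molecule? It is an open-chain alkene whose double bond joins C6 and C7. C6 carries a hydroxyl group and the cyano carbon C4, which is triple-bonded to nitrogen. C7 carries one hydrogen and the hydroxyl oxygen O2. As drawn, C4 and O2 stand on the same side of the C6-C7 double bond.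

Which bonds change between these atoms? The oxygen O2 moves from C7 to C4: the C7-O2 bond breaks and the O2-C4 bond forms. The C6-C4 bond breaks, which parts the cyano group from C6. The C6-C7 double bond rises to a triple bond.

What do the reacting atoms form at the saddle point? There O2, C4, C6 and C7 form a ring of four atoms.

What comes out of the step? Two molecules do. One is ethynol `[CH:7]#[C:6]O`, where C6 now bears the hydroxyl group and C7 its hydrogen. The other is cyanic acid `N#[C:4][OH:2]`, where C4 now bears O2 with its hydrogen.

The geometries come from B3LYP-D3(BJ)/def2-SVP; the barriers, electronic energies in the gas phase, count from the minimum at the reactant end of the path.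

This step's barrier reads 95.3 kcal/mol at M06-2X/def2-TZVP and 92.0 kcal/mol at ωB97M-V/def2-TZVP, a move by -3.3 kcal/mol. For that change the class's median is -2.3 kcal/mol over 87 steps computed alike; eight of ten lie between -3.5 kcal/mol and -1.5 kcal/mol; this step lies inside that span. The barrier at M06-2X/def2-TZVP with the class's median added came within 1.2 kcal/mol of the barrier at ωB97M-V/def2-TZVP in eight of ten or more of these steps: allow for as much on a next step of the class. This step's own barriers, 95.3 kcal/mol at M06-2X/def2-TZVP and 92.0 kcal/mol at ωB97M-V/def2-TZVP, differ by 3.3 kcal/mol; adding the median gives 93.0 kcal/mol and leaves 1.0 kcal/mol: within the allowance. This step is one of the 87 steps counted.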